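A: The forecaster thought first of a four-centre ring on seeing `[H]/N=[C:3](/C)[CH2:8][NH:7][O:9]C`. It pictured C3, C8, N7 and O9 closing up while the methoxy oxygen swings to the imine carbon.

B: What do the drawn structures themselves say?

A: In the reactant C3 carries a methyl group, the imine nitrogen and the methylene carbon C8. C8 is bonded to N7, and N7 bears O9 with its methyl group. In the products, `[NH:7]=[CH2:8]` and `[H]/N=[C:3](\C)[O:9]C`, C3-O9 is a new bond, while C8-C3 breaks and N7-O9 breaks. C8-N7 rises to a double bond.

B: And the reasoning toward a barrier?

A: The forecaster reasoned that the imine double bond at C3 would stay a spectator, so that it could offer no relay of electrons around the ring. An exchange of sigma bonds among four centres should then be costly, it argued. The forecaster thought that some features would ease the cost. The nitrogen-oxygen bond was thought to be weak and polar. The lone pair on N7 should begin to build the new pi bond to C8. The product with the methoxy group on C3 was expected to profit from conjugation of the oxygen lone pair with the double bond. The methyl group on C3 should steady some cationic character there.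

B: And the look of the saddle point?

A: The forecaster expected a central transition state. It guessed stretched distances for the forming carbon-oxygen bond and for the breaking nitrogen-oxygen bond.

The RGD1 data set reports no path followed from this saddle point at a DFT level; it assigned the saddle point to this reaction with a trained classifier. The saddle point and the energies are the set's: electronic energies at B3LYP-D3/TZVP in the gas phase, each side as the set optimised it, each molecule on its own. Ours, at B3LYP-D3(BJ)/def2-SVP on the set's geometries, are the bond orders (Wiberg, IAO basis) and the IAO charges.

B: Geometry before energy, then. What of the new bond?

A: The optimised saddle point has C3-O9 measuring 1.90 Å at the transition state. On that distance, the forecast of 1.95 Å for C3-O9 is 0.05 Å longer than the calculated value and counts as a hit.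

B: The nitrogen-oxygen bond?

A: The same structure shows N7-O9 measuring 1.98 Å. The forecast of 1.85 Å for N7-O9 is 0.13 Å shorter than the calculated value and counts as a hit.

B: The carbon-carbon bond belongs to the ring of four atoms as well.

A: There the calculation finds C8-C3 measuring 1.90 Å, and C8-N7 with a bond order of 1.39.

B: How far has each bond come?

A: In shares of bond order: C3-O9 has made 39% of its change in bond order, and N7-O9 has made 56% of its change in bond order. N7-O9 is further along than C3-O9 at the transition state. For the third, C8-C3 has made 48% of its change in bond order at the transition state. Also, on average the three forming and breaking bonds stand at 48% of their change in bond order. As to the character of the saddle point, the blind forecast that the transition state would be central holds: this is a central transition state.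

B: Now the energies.

A: The two sides are separated by a -20.1 kcal/mol reaction energy. The way back has a reverse barrier of 81.3 kcal/mol above the separate products. The forward step comes out with a 61.2 kcal/mol barrier above the reactant.

B: And against that height?

A: The blind forecast of 52.0 kcal/mol for the barrier lies 9.2 kcal/mol under the calculated value.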